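`Brc1ccc(-c2cn[c:5]([N:9]=[N+:2]=[N-:7])[n:4]c2)cc1`

The one bond that has to be made is N4-N7, and as drawn no bond has to be broken: the ring nitrogen N4 bonds to the end nitrogen N7 of the azido group. C5-N9, drawn single in the reactant, gains double-bond character in the same step.

The reactant is `Brc1ccc(-c2cn[c:5]([N:9]=[N+:2]=[N-:7])[n:4]c2)cc1`, a pyrimidine that carries the azido group on C5. In that drawing the chain runs from N9, bonded to C5, through the central N2, with its formal positive charge, to the terminal N7, with its formal negative charge. C5 stands between two ring nitrogens: N4 and a second one, which carries no label and gains no new bond. The only other substituent is a phenyl ring on the ring carbon opposite C5, and this phenyl ring bears a bromine atom para to the link between the two rings. The remaining two carbons of the pyrimidine carry hydrogen.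

The product is `Brc1ccc(-c2cn[c:5]3[n:9][n:2][n:7][n:4]3c2)cc1`, and it has no formal charges as drawn. A five-membered ring, built of four nitrogens and one carbon, is fused to the six-membered pyrimidine. The two rings share C5 and N4, and the former azido chain of N9, N2 and N7 makes up the rest of the new ring. The unlabelled ring nitrogen stays in the pyrimidine ring, next to C5, with no substituent. The bromophenyl group keeps its place on the carbon opposite C5 and is bonded to neither of the atoms of the new bond.

As drawn, this reaction is an azide-tetrazole ring closure; a card of that class is counted over 38 such reactions that we have computed ourselves, each with a path that joins its two ends; all of them start from a 2-azidopyrimidine with a group at position 5. A barrier counts from the minimum at the reactant end of the path; all energies are electronic, at ωB97M-V/def2-TZVP//B3LYP-D3(BJ)/def2-SVP in the gas phase. The card's median barrier is 24.2 kcal/mol, and eight of ten of its barriers lie between 23.9 kcal/mol and 24.5 kcal/mol. How far such an estimate carries, the members show: left out in turn and given the median of the others, they are missed by 0.2 kcal/mol on the mean; for 100% of them the estimate lies within two kcal/mol. For this reaction the estimate, the median of the other members, is 24.1 kcal/mol. The barrier from the calculation itself is 24.2 kcal/mol. That lies inside the span of the card's middle eight tenths. At 0.1 kcal/mol too low, the estimate's miss is about as large as the card's mean error of 0.2 kcal/mol. At the saddle point, for N4-N7 the card's middle eight tenths run from 1.93 Å to 1.94 Å, the card's estimate is 1.93 Å, the calculated length 1.93 Å. The saddle point is early, judged by how far the bond changes have come.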